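`FC(F)(F)C(F)(F)[CH:6]=[CH2:3].C1CC1[C:5](=[O:8])[O:1][OH:9]>>FC(F)(F)C(F)(F)[C@@H:6]1[CH2:3][O:9]1.C1CC1[C:5]([OH:8])=[O:1]`

`COC(=O)O[CH:6]=[CH2:3].C1CC1[C:5](=[O:8])[O:1][OH:9]>>COC(=O)O[C@@H:6]1[CH2:3][O:9]1.C1CC1[C:5]([OH:8])=[O:1]`

Read from left to right, both reactions drawn here are of one class: each is an epoxidation of an alkene by a peracid (the Prilezhaev reaction).

What stays the same in both: the oxidant, a peracid with a cyclopropyl ring on its acyl carbon, and the vinyl unit of the alkene. In the peracid, C5 carries the carbonyl oxygen O8 and also O1, which is bonded to O9, and O9 bears H9. In the alkene, C3 is the bare methylene end of the double bond to C6. O9 is the atom handed over: C3-O9 and C6-O9 form, and the epoxide ring closes. C3-C6 drops to a single bond. On the peracid side, O9-O1 breaks and O9-H9 breaks, while H9-O8 forms. O1-C5 rises to a double bond and C5-O8 drops to a single bond.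

The one change sits on C6, a reacting atom that takes a new bond to O9. In the pentafluoroethyl member, the group on C6 is attached through a carbon bearing two fluorines, and that carbon carries a trifluoromethyl end. In the methoxycarbonyloxy member, the group on C6 is attached through an oxygen, which leads to a carbonyl carbon bearing a methoxy group. Each member gives an epoxide with its group on ring carbon C6, and C3 is the methylene of that ring. The other product, in both, is cyclopropanecarboxylic acid, with the former H9 on O8 and O1 as its carbonyl oxygen.

A gap is called only where it is larger than 1.0 kcal/mol; electronic energy and the level B3LYP-D3(BJ)/def2-SVP apply to every barrier here; the two barriers have the same kind of zero: the separated molecules; each structure is the one optimised in the gas phase, with the solvent model added by a single-point calculation.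

For the pentafluoroethyl member the barrier in the gas phase is 17.8 kcal/mol, for the methoxycarbonyloxy member it is 14.7 kcal/mol; between the two lies a gap of 3.1 kcal/mol, the methoxycarbonyloxy member being the lower.

In a conductor-like polarizable continuum model of acetonitrile one finds a barrier of 16.1 kcal/mol for the pentafluoroethyl member and of 14.4 kcal/mol for the methoxycarbonyloxy member, a gap of 1.7 kcal/mol with the methoxycarbonyloxy member as the lower.

The change from the gas phase to the conductor-like model of acetonitrile moves the pentafluoroethyl member's barrier by -1.7 kcal/mol and the methoxycarbonyloxy member's by -0.3 kcal/mol; the methoxycarbonyloxy member's barrier less the pentafluoroethyl member's makes a gap of -3.1 kcal/mol before the change and of -1.7 kcal/mol after, a move of 1.4 kcal/mol.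

Over 539 counted pairs, made of 397 reactions of this class, barriers move by 1.7 kcal/mol in the median, gaps by 0.5 kcal/mol, each taken without its sign; in eight of ten pairs the gap moves by 1.3 kcal/mol at most; the order that is called in the gas phase, in 380 pairs, stands in the conductor-like model of acetonitrile in 320, is turned round in 3 and is too close to call in 57; this pair is among those counted.

Where a further pair of the class comes in, what the gap is in the gas phase serves as the estimate in the conductor-like model of acetonitrile, and eight of ten stay within 1.3 kcal/mol of that; a single barrier is another matter: its median move, 1.7 kcal/mol, is at least twice the gap's, 0.5 kcal/mol; how true the continuum model is lies outside these numbers.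

With 1.4 kcal/mol, the move of this pair's gap lies beyond the allowance of 1.3 kcal/mol; the order of the two holds, with the methoxycarbonyloxy member the lower in the gas phase as in the conductor-like model of acetonitrile.

How often such an estimate holds was counted on some computed cases of the class; for further cases it may hold less often.

B3LYP-D3(BJ)/def2-SVP puts the gas-phase barriers too low. On the same geometries ωB97M-V/def2-TZVP gives gas-phase barriers of 29.7 kcal/mol for the pentafluoroethyl member and 28.0 kcal/mol for the methoxycarbonyloxy member, though it may overshoot there. In acetonitrile, by the same solvent shifts as above, they become 28.0 kcal/mol for the pentafluoroethyl member and 27.7 kcal/mol for the methoxycarbonyloxy member, so there the two barriers are too close to rank.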